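`C[C:4]#[N+:3][O-:5].CC(C)N(C)[C:8]#[N:7]>>CC(C)N(C)[c:8]1[o:5][n:3][c:4](C)[n:7]1`

`[CH:4]#[N+:3][O-:5].CC(C)N(C)[C:8]#[N:7]>>CC(C)N(C)[c:8]1[o:5][n:3][cH:4][n:7]1`

The two reactions drawn here belong to one class: read from left to right, each is a 1,3-dipolar cycloaddition of a nitrile oxide to a cyano group.

Same in the methyl member and the hydrogen member: the partner `CC(C)N(C)[C:8]#[N:7]`, whose cyano group, C8 triple-bonded to N7, hangs on an amine nitrogen carrying a methyl group and an isopropyl group. No bond to that amine nitrogen forms or breaks. The other molecule in each reaction is a nitrile oxide, a chain of C4, N3 and O5: C4 is triple-bonded to N3, N3 has a formal plus charge, and O5, singly bonded to N3, has a formal minus charge. Two bonds form: C4-N7 and O5-C8. No bond breaks as drawn. C4-N3 and N7-C8, both triple in the reactants, end up as double bonds of the ring. The one group that changes is the substituent on C4: a methyl group in the methyl member (`C[C:4]#[N+:3][O-:5]`), a hydrogen in the hydrogen member (`[CH:4]#[N+:3][O-:5]`). It sits directly on a reacting atom, C4, the atom that forms C4-N7. The products are `C[c:4]1[n:3][o:5][c:8](N(C)C(C)C)[n:7]1` for the methyl member and `CC(C)N(C)[c:8]1[n:7][cH:4][n:3][o:5]1` for the hydrogen member: each has a five-membered ring running O5, N3, C4, N7, C8, with the amine nitrogen on C8 and the changed group on C4.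

For either member a barrier is the height above the separated molecules; a gap is called only where it is larger than 1.0 kcal/mol; no structure is optimised anew in the solvent model: the geometries are the gas-phase ones; the kind of energy and the level stay the same throughout: electronic energy, at B3LYP-D3(BJ)/def2-SVP. In the gas phase one finds a barrier of 8.4 kcal/mol for the methyl member and of 10.4 kcal/mol for the hydrogen member: the methyl member has the lower barrier, by 2.0 kcal/mol. The methyl member's barrier stands at 11.3 kcal/mol and the hydrogen member's at 13.0 kcal/mol in a conductor-like polarizable continuum model of toluene; between the two lies a gap of 1.7 kcal/mol, the methyl member being the lower. The methyl member's barrier moves by +2.9 kcal/mol from the gas phase to the conductor-like model of toluene, the hydrogen member's by +2.6 kcal/mol; with its sign, as the hydrogen member's barrier less the methyl member's, the gap reads +2.0 kcal/mol and then +1.7 kcal/mol: a move of 0.3 kcal/mol. Over 60 counted pairs, made of 45 reactions of this class, the same change of medium moves a barrier by 2.1 kcal/mol in the median and a pair's gap by 0.1 kcal/mol, sizes without sign; eight of ten gaps move by 0.4 kcal/mol or less; among the 44 pairs with a called gap in the gas phase the order is the same in the conductor-like model of toluene for 42, the other way round for none and too close to call for 2; the count takes in this pair too. As for a further pair of this class, carry the gap over from the gas phase to the conductor-like model of toluene unchanged and allow 0.4 kcal/mol, which covers eight cases of ten; against a gap's 0.1 kcal/mol, a barrier's own median move is 2.1 kcal/mol: twice as much or more; how true the continuum model is lies outside these numbers. For this pair the gap's move is 0.3 kcal/mol: within the 0.4 kcal/mol that covers eight cases of ten; the pair's order holds: the methyl member has the lower barrier in the gas phase and in the conductor-like model of toluene.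

How often such an estimate holds was counted on some computed cases of the class; for further cases it may hold less often.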